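`COC(=O)[C:9](C#N)=[N+:3]=[N-:8].O=[N+]([O-])[CH:5]=[CH2:7]`

Notes to self on this cycloaddition. The ring in which the bonds change at the saddle point has five atoms: C9, N3, N8, C7 and C5. Three come from the diazo compound `COC(=O)[C:9](C#N)=[N+:3]=[N-:8]`, where C9 carries the methyl ester group and the cyano group and is drawn with a double bond to N3, and N3 with a double bond to the terminal N8. The other two come from nitroethene `O=[N+]([O-])[CH:5]=[CH2:7]`, where C5 bears the nitro group and C7 is the methylene end. At the saddle point the ester carbonyl group is s-trans to the reacting C9-N3 double bond.

Reading the drawn structures forward: C9-C5 forms and N8-C7 forms, which closes the ring of `COC(=O)[C@:9]1(C#N)[N:3]=[N:8][CH2:7][C@@H:5]1[N+](=O)[O-]`. C9-N3 drops to a single bond, and C5-C7 drops to a single bond. In the product C9 is a quaternary carbon that still holds the ester group and the cyano group, and its neighbour C5 still holds the nitro group, while N8 is bonded to the methylene carbon C7.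

The saddle point and the minima on both sides were optimised at B3LYP-D3(BJ)/def2-SVP in the gas phase. The two other levels are single points on those structures. What is open: how high is the barrier at the geometry's own level? What do the two other levels give for it? What does each give for the reaction energy? By how much does each differ from the geometry's own level?

Convention for these notes: energies are given in electronic energy at B3LYP-D3(BJ)/def2-SVP in the gas phase, unless something else is named, and a barrier is counted from the separated molecules.

Barriers to start with, one basis set after the other and then the other functional: keeping the structures of the saddle point and of the minima on both sides as B3LYP-D3(BJ)/def2-SVP gave them, the barrier in electronic energy above the separated molecules in the gas phase is 14.6 kcal/mol at B3LYP-D3(BJ)/def2-SVP, 19.4 kcal/mol at B3LYP-D3(BJ)/def2-TZVP and 20.7 kcal/mol at ωB97M-V/def2-TZVP.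

Now the reaction energies, in the same order of levels. The geometry's own level yields a -19.2 kcal/mol reaction energy in electronic energy between the separate, relaxed molecules of the two sides at B3LYP-D3(BJ)/def2-SVP in the gas phase. Next stands a -12.5 kcal/mol reaction energy in electronic energy between the separate, relaxed molecules of the two sides at B3LYP-D3(BJ)/def2-TZVP//B3LYP-D3(BJ)/def2-SVP in the gas phase. The third entry is a -23.7 kcal/mol reaction energy in electronic energy between the separate, relaxed molecules of the two sides at ωB97M-V/def2-TZVP//B3LYP-D3(BJ)/def2-SVP in the gas phase.

Finally the shifts of the barrier against the geometry's own level. In electronic energy in the gas phase, the change from B3LYP-D3(BJ)/def2-SVP to B3LYP-D3(BJ)/def2-TZVP//B3LYP-D3(BJ)/def2-SVP raises the barrier, counted from the separated molecules, by 4.8 kcal/mol. In electronic energy in the gas phase, the change from B3LYP-D3(BJ)/def2-SVP to ωB97M-V/def2-TZVP//B3LYP-D3(BJ)/def2-SVP raises the barrier, counted from the separated molecules, by 6.1 kcal/mol.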